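Student: How high is the barrier when `NCC(=O)OC=O` gives off carbon dioxide in a single step, and what does the transition state look like?

Tutor: Let us begin with somebody who saw only the structures. The forecaster thought at once of a formyl group that migrates while carbon dioxide departs. Read the labelled reaction yourself: `N[CH2:5][C:2](=O)[O:8][CH:3]=O>>N[CH2:5][CH:3]=O.O=[C:2]=[O:8]`. The formyl carbon C3 hangs on the ester oxygen O8, and the methylene carbon C5 carries the amino group and is joined to the carboxyl carbon C2. In the products C3 is attached to C5, and C2 and O8 belong to carbon dioxide. So C5-C3 forms, C5-C2 breaks and C3-O8 breaks. The four atoms C5, C2, O8 and C3 make up the ring of reacting atoms.

The forecaster reasoned that a ring of four atoms would align the orbitals poorly, so that the barrier should be high even with carbon dioxide as the leaving fragment. It reasoned that the amino group could feed electron density into C5 as its bond to C2 loosens, and that this would make C5 a better nucleophile toward C3. The forecaster thought that the formyl carbonyl would make C3 ready to accept the new bond. The carbonyl oxygen on C2 was expected to help the departing fragment toward its linear shape. These effects, the forecaster argued, would take something off the barrier but could not remove the cost of the small ring. For the geometry, both breaking bonds were expected to be stretched but still present. The forecaster pictured the bond whose cleavage releases carbon dioxide as the looser of the two. Bond making and bond breaking should be about equally advanced, so the forecaster concluded that the saddle point would lie midway along the path.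

Now to the optimised saddle point, beginning with geometry. The bond to the carboxyl carbon starts with C5-C2 at 1.52 Å at the reactant end of the path, and the saddle point has C5-C2 at 2.18 Å at the transition state. The forecast of 2.10 Å for C5-C2 is 0.08 Å shorter than the calculated value and counts as a hit. The ester bond starts with C3-O8 at 1.36 Å at the reactant end of the path, and the calculation finds C3-O8 at 1.81 Å at the transition state. For this bond, the forecast of 1.90 Å for C3-O8 is 0.09 Å longer than the calculated value and counts as a hit. The new bond appears with C5-C3 at 2.15 Å.

For the height of the climb a convention is needed: energies are given in electronic energy at ωB97M-V/def2-TZVP//B3LYP-D3(BJ)/def2-SVP in the gas phase, unless something else is named, and a barrier is counted from the minimum at the reactant end of the path. Computed that way, the step has a 75.0 kcal/mol barrier in electronic energy above the minimum at the reactant end of the path at ωB97M-V/def2-TZVP//B3LYP-D3(BJ)/def2-SVP in the gas phase. The blind forecast of 55.0 kcal/mol for the barrier in electronic energy above the minimum at the reactant end of the path at ωB97M-V/def2-TZVP//B3LYP-D3(BJ)/def2-SVP in the gas phase lies 20.0 kcal/mol under the calculated value.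

What remains is how far the bonds have come. A word on the measures: the bond orders are of Wiberg's kind, in the IAO basis and the charges are IAO charges, at B3LYP-D3(BJ)/def2-SVP. Bond by bond, C5-C2 stands at 66% of its change in bond order at the transition state, C3-O8 stands at 65% of its change in bond order, and C5-C3 stands at 32% of its change in bond order. By this measure bond breaking runs ahead of bond making, whereas the forecaster had expected the two to be about equally advanced. Over the ring, the three forming and breaking bonds have made 54% of their change in bond order on average. As to where the saddle point lies on the path, the blind forecast that the transition state would be central holds: this is a central transition state.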